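`C[C:6](C)=[N:5]/[C:8](N)=[CH:9]\N`

The bonds to be made and reworked all run among C6, N5, C8 and C9 in `C[C:6](C)=[N:5]/[C:8](N)=[CH:9]\N>>C[C:6]1(C)[N:5]=[C:8](N)[CH:9]1N`. A class here gathers steps in which the same bonds change; in this step a carbon-carbon bond forms, a carbon-nitrogen single bond becomes a double bond, a carbon-carbon double bond becomes a single bond and a carbon-nitrogen double bond becomes a single bond; its fellow members are steps that start from one molecule, from a public data set, recomputed here. Membership goes by the changing bonds and by which of them share an atom, not by what else the molecule bears; the largest member has 10 non-hydrogen atoms.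

Reading the drawing the way a synthetic chemist does, the reactant is one open chain with two double bonds, an azadiene: C6 is double-bonded to N5, N5 is single-bonded to C8, and C8 is double-bonded to C9. C6 is the carbon end of an imine and carries two methyl groups and no hydrogen. N5 carries nothing beyond its two neighbours in the chain. C8 carries an amino group, and C9 carries a second amino group and one hydrogen. The two ends of this chain, C6 and C9, are the atoms that have to be joined. C6-C9 forms as the new carbon-carbon bond. C8-N5 rises to a double bond. C8-C9 drops to a single bond, and C6-N5 drops to a single bond. What is new in the product is a four-membered ring: C6 now bears its two methyl groups, N5 and C9, and C9 now bears C6, C8, its amino group and its hydrogen.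

Geometries from B3LYP-D3(BJ)/def2-SVP; on them electronic energies in the gas phase, barriers from the minimum at the reactant end of the path. -0.5 kcal/mol: by so much this step's barrier moves from B3LYP/def2-SVP, 41.1 kcal/mol, to B3LYP-D3(BJ)/def2-SVP, 40.6 kcal/mol. Over 289 steps of the class, computed alike, that change has a median of -0.3 kcal/mol; its middle eight tenths run from -0.8 kcal/mol to +0.1 kcal/mol: this step lies inside that span. A small median move, -0.3 kcal/mol: the allowance is what to mind; the barrier at B3LYP-D3(BJ)/def2-SVP of a next step computed alike is estimated by its barrier at B3LYP/def2-SVP with the class's median added, give or take 0.5 kcal/mol: eight of ten or more of the counted steps lay inside. This step's own barriers, 41.1 kcal/mol at B3LYP/def2-SVP and 40.6 kcal/mol at B3LYP-D3(BJ)/def2-SVP, differ by 0.5 kcal/mol; once the median is added the distance is 0.2 kcal/mol (the sum: 40.8 kcal/mol): within the allowance. The 289 steps counted include this step.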